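Look at the drawing before anything else: `CCC(=O)[C:3](=[O:7])[CH2:9][SiH:8](C)C>>CCC(=O)[C:3]([O:7][SiH:8](C)C)=[CH2:9]`. On the left, the methylene carbon C9 carries the silicon Si8, and Si8 bears two methyl groups and a hydrogen. C9 is bonded to the carbonyl carbon C3, whose oxygen is O7. Right next to C3 you find a second ketone carbonyl, and that one carries an ethyl group. As drawn, from left to right, this step is a 1,3-shift of a silyl group from carbon to oxygen. Compare the two sides and you can read off the changes: Si8-O7 forms and Si8-C9 breaks, while C3-O7 drops to a single bond and C9-C3 rises to a double bond.

What would you expect from these structures alone? The forecaster pictured Si8 bound to both C9 and O7 on the way across. It reasoned that a silicon with two methyl groups and a hydrogen could expand its coordination readily. The neighbouring ketone should polarize the carbon-oxygen bond at C3 and so lower the barrier. The forecaster judged that partial bond breaking would keep the barrier above that of a simple proton transfer. The forecaster expected the step to run downhill. It reasoned that a stronger silicon-oxygen bond would replace a silicon-carbon bond, and that the loss of a carbon-oxygen double bond would offset part of the gain. It expected further help from conjugation of the new double bond with the remaining ketone.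

So how high is the climb? The level is ωB97M-V/def2-TZVP//B3LYP-D3(BJ)/def2-SVP in the gas phase and the energies are given in electronic energy, unless something else is named; a barrier is counted from the reactant at its lowest located minimum. The saddle point stands at a 33.1 kcal/mol barrier in electronic energy above the reactant at its lowest located minimum at ωB97M-V/def2-TZVP//B3LYP-D3(BJ)/def2-SVP in the gas phase. The blind forecast of 29.0 kcal/mol for the barrier in electronic energy above the reactant at its lowest located minimum at ωB97M-V/def2-TZVP//B3LYP-D3(BJ)/def2-SVP in the gas phase lies 4.1 kcal/mol under the calculated value.

But which barrier do you mean? Each kind of energy has its own figure, so let us walk through them. Zero-point energy is the vibrational energy that a molecule keeps even at absolute zero. Add it and you reach a 31.9 kcal/mol barrier in electronic energy with zero-point energy above the reactant at its lowest located minimum at ωB97M-V/def2-TZVP//B3LYP-D3(BJ)/def2-SVP in the gas phase. Enthalpy comes next, with a 31.7 kcal/mol barrier in enthalpy above the reactant at its lowest located minimum at ωB97M-V/def2-TZVP//B3LYP-D3(BJ)/def2-SVP in the gas phase. Now take free energy, where you meet a 32.6 kcal/mol barrier in free energy (harmonic, 1 atm) above the reactant at its lowest located minimum at ωB97M-V/def2-TZVP//B3LYP-D3(BJ)/def2-SVP in the gas phase. Change the standard state and you read a 32.6 kcal/mol barrier in free energy (harmonic, 1 M) above the reactant at its lowest located minimum at ωB97M-V/def2-TZVP//B3LYP-D3(BJ)/def2-SVP in the gas phase. Treat the low modes differently and you have a 32.4 kcal/mol barrier in free energy (low modes after Grimme, 1 atm) above the reactant at its lowest located minimum at ωB97M-V/def2-TZVP//B3LYP-D3(BJ)/def2-SVP in the gas phase. The last variant carries a 32.4 kcal/mol barrier in free energy (low modes after Grimme, 1 M) above the reactant at its lowest located minimum at ωB97M-V/def2-TZVP//B3LYP-D3(BJ)/def2-SVP in the gas phase.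

What happens if you keep the geometries and change the method? The barrier in electronic energy above the reactant at its lowest located minimum in the gas phase, always with the saddle point and the minima on both sides as optimised at B3LYP-D3(BJ)/def2-SVP, comes to 36.3 kcal/mol at B3LYP-D3(BJ)/def2-SVP, 35.7 kcal/mol at B3LYP-D3(BJ)/6-31G(d), 38.0 kcal/mol at ωB97X-D/def2-SVP and 33.1 kcal/mol at ωB97M-V/def2-TZVP. Take each against the geometry's own level. Going from B3LYP-D3(BJ)/def2-SVP to B3LYP-D3(BJ)/6-31G(d)//B3LYP-D3(BJ)/def2-SVP, in electronic energy in the gas phase, moves the barrier, counted from the reactant at its lowest located minimum, by 0.6 kcal/mol, which counts as about the same. Next, going from B3LYP-D3(BJ)/def2-SVP to ωB97X-D/def2-SVP//B3LYP-D3(BJ)/def2-SVP, in electronic energy in the gas phase, raises the barrier, counted from the reactant at its lowest located minimum, by 1.7 kcal/mol.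

And if you surround the molecule with a continuum? Going from the gas phase to a conductor-like polarizable continuum model of acetonitrile at B3LYP-D3(BJ)/def2-SVP, in electronic energy, moves the barrier, counted from the reactant at its lowest located minimum, by 0.4 kcal/mol, which counts as about the same. Next, going from the gas phase to the SMD (solvation model based on density) continuum model of acetonitrile at B3LYP-D3(BJ)/def2-SVP, in electronic energy, moves the barrier, counted from the reactant at its lowest located minimum, by 0.5 kcal/mol, which counts as about the same. Then comes the other solvent: going from the gas phase to a conductor-like polarizable continuum model of toluene at B3LYP-D3(BJ)/def2-SVP, in electronic energy, moves the barrier, counted from the reactant at its lowest located minimum, by 0.3 kcal/mol, which counts as about the same. Finally, going from the gas phase to the SMD (solvation model based on density) continuum model of toluene at B3LYP-D3(BJ)/def2-SVP, in electronic energy, moves the barrier, counted from the reactant at its lowest located minimum, by 0.4 kcal/mol, which counts as about the same.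

Where does the step lead? The path ends with a reaction energy in electronic energy between the minima at the two ends of the path at ωB97M-V/def2-TZVP//B3LYP-D3(BJ)/def2-SVP in the gas phase that comes to -10.6 kcal/mol. The geometry's own level has a reaction energy in electronic energy between the minima at the two ends of the path at B3LYP-D3(BJ)/def2-SVP in the gas phase that comes to -9.2 kcal/mol. The separate molecules show a reaction energy in electronic energy between the separate, relaxed molecules of the two sides at ωB97M-V/def2-TZVP//B3LYP-D3(BJ)/def2-SVP in the gas phase that comes to -12.6 kcal/mol. The blind forecast of -22.0 kcal/mol for the reaction energy in electronic energy between the separate, relaxed molecules of the two sides at ωB97M-V/def2-TZVP//B3LYP-D3(BJ)/def2-SVP in the gas phase lies 9.4 kcal/mol under the calculated value.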